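`C/[CH:5]=[CH:7]/[CH:3]=[CH:6]/Cl.C1COC([CH:2]=[O:8])O1`

The diene `C/[CH:5]=[CH:7]/[CH:3]=[CH:6]/Cl` carries a methyl group on C5 and a chlorine on C6. The aldehyde carbon C2 carries the group that varies: a 1,3-dioxolan-2-yl ring in `O=CC1OCCO1` and an oxazol-2-yl ring in `O=Cc1ncco1`. Drawn for the 1,3-dioxolan-2-yl member, the reaction is `C/[CH:5]=[CH:7]/[CH:3]=[CH:6]/Cl.C1COC([CH:2]=[O:8])O1>>C[C@@H:5]1[CH:7]=[CH:3][C@H:6](Cl)[O:8][C@H:2]1C1OCCO1`. In this step C5-C2 forms and C6-O8 forms, closing a six-membered ring; C2-O8, C5-C7 and C3-C6 drop to single bonds and C7-C3 rises to a double bond. The varied group thus sits on C2, an atom that gains a bond, and next to O8, which gains one as well.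

The forecaster reasoned that the carbonyl would conjugate with the oxazol-2-yl ring, and that this would lower the empty orbital of the aldehyde and make it a better acceptor toward the diene. The 1,3-dioxolan-2-yl ring was thought to withdraw electron density through the sigma framework alone. The flat oxazol-2-yl ring should also get in the way less than the puckered 1,3-dioxolan-2-yl ring. The forecaster concluded that the oxazol-2-yl member would have the lower barrier, and it guessed a figure for the gap between the two.

Energies are given in electronic energy at ωB97M-V/def2-TZVP//B3LYP-D3(BJ)/def2-SVP in the gas phase and a barrier is counted from the separated molecules, unless something else is named. The blind forecast that the oxazol-2-yl member would have the lower barrier does not hold: the barrier in electronic energy above the separated molecules at ωB97M-V/def2-TZVP//B3LYP-D3(BJ)/def2-SVP in the gas phase for the 1,3-dioxolan-2-yl member, 19.5 kcal/mol, is lower than that for the oxazol-2-yl member, 22.9 kcal/mol. On the size of the gap, the blind forecast of 2.5 kcal/mol for the gap by which the oxazol-2-yl member would lie below the other, both barriers taken in electronic energy above the separated molecules at ωB97M-V/def2-TZVP//B3LYP-D3(BJ)/def2-SVP in the gas phase, came out 5.9 kcal/mol too large. As one figure for the change of group, the barrier in electronic energy above the separated molecules at ωB97M-V/def2-TZVP//B3LYP-D3(BJ)/def2-SVP in the gas phase of the 1,3-dioxolan-2-yl member lies 3.4 kcal/mol below that of the oxazol-2-yl member.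

At the saddle point of each member the reacting atoms form a ring of six atoms, with the exo shape. The bond orders are of Wiberg's kind, in the IAO basis and the charges are IAO charges, at B3LYP-D3(BJ)/def2-SVP. On the position along the path, the transition state is central in both members. The questions start at C2 and at the forming bonds C5-C2 and C6-O8. The two members are about the same in the mean share of their change in bond order that the two forming bonds have made, the charge on C6 and the charge on C2, all at the transition state. At O8, the neighbour of C2, the charge on O8 at the transition state of the oxazol-2-yl member, -0.42 e, is more positive than that at the transition state of the 1,3-dioxolan-2-yl member, -0.45 e. C5, the diene atom that meets C2, carries -0.14 e on C5 at the transition state of the 1,3-dioxolan-2-yl member and -0.12 e on C5 at the transition state of the oxazol-2-yl member. As to how evenly the bonds change, the synchronicity at the transition state of the 1,3-dioxolan-2-yl member, 0.85, is smaller than that at the transition state of the oxazol-2-yl member, 0.94. The step ends at the ring-closed products `C[C@@H]1C=C[C@H](Cl)O[C@H]1C1OCCO1` and `C[C@H]1C=C[C@@H](Cl)O[C@@H]1c1ncco1`, and the reaction energy in electronic energy between the separate, relaxed molecules of the two sides at ωB97M-V/def2-TZVP//B3LYP-D3(BJ)/def2-SVP in the gas phase for the 1,3-dioxolan-2-yl member, -35.2 kcal/mol, is lower than that for the oxazol-2-yl member, -31.8 kcal/mol. One comparison remains, on the barriers: the barrier in electronic energy above the separated molecules at B3LYP-D3(BJ)/def2-SVP in the gas phase for the 1,3-dioxolan-2-yl member, 13.0 kcal/mol, is lower than that for the oxazol-2-yl member, 18.1 kcal/mol.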